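Take a first glance at this drawing: `c1ccc([C:2]#[N+:8][S-:7])cc1.CCCC[C:5]#[CH:6]>>CCCC[c:5]1[s:7][n:8][c:2](-c2ccccc2)[cH:6]1`. The forecaster reasoned at once that the two new bonds would close a five-membered ring in one step. The step drawn here, read from left to right, is a 1,3-dipolar cycloaddition of a nitrile sulfide to an alkyne. Partner A is `[S-:7][N+:8]#[C:2]c1ccccc1`, which bears C2, S7 and N8, and partner B is `[CH:6]#[C:5]CCCC`, which bears C5 and C6.

Read the drawing with me. In partner A, C2 carries the phenyl ring and is bonded to N8, and N8 is bonded to the terminal sulfur S7. S7 bears the formal negative charge and N8 the formal positive one. In partner B, C5 carries the butyl chain and C6 is the terminal carbon with its hydrogen. Which bonds must form? C2-C6 and S7-C5, and they close the ring that holds S7, N8, C2, C6 and C5.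

What comes next, with only that drawing in front of you? The forecaster reasoned that the ring product should lie strongly downhill of the two starting molecules. From that it concluded that the transition state should be early.

And the two new bonds? The forecaster expected C2-C6 to be fairly advanced at the transition state. It reasoned that S7-C5 should be the less developed bond, with a large sulfur atom at one end and the butyl chain close to the other. It pictured the two bonds at clearly unequal lengths.

And the barrier? The forecaster judged a nitrile sulfide to be a reactive dipole, and it expected that reactivity to show in the electronic barrier toward an unactivated alkyne. It reasoned that the loss of entropy as two molecules become one should add a further cost in free energy.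

Now to the calculation. What kind of point stands at the top of the path? The optimised saddle point has a single imaginary frequency of 375i cm-1, and the path runs in one stage.

Take the carbon-carbon bond. The calculation has C2-C6 measuring 2.25 Å at the transition state. The forecast of 2.25 Å for C2-C6 is exactly the calculated value and counts as a hit. Turn to the sulfur end, where the structure has S7-C5 measuring 2.82 Å. The forecast of 2.55 Å for S7-C5 is 0.27 Å shorter than the calculated value. For a yardstick, set beside them C2-C6 measuring 1.44 Å at the product end of the path and S7-C5 measuring 1.73 Å. What moves along the reaction coordinate? Of the stretching of the two forming bonds in the imaginary mode, C2-C6 makes up 79%.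

How far have the bonds come in electronic terms? Bond orders are Wiberg bond orders in the IAO basis and charges are IAO charges, at B3LYP-D3(BJ)/def2-SVP. The structure carries a bond order of 0.25 for C2-C6 at the transition state and a bond order of 0.20 for S7-C5. Inside the partners, the two bonds that are already there show a bond order of 2.15 for C2-N8 and a bond order of 2.61 for C6-C5. C2-C6 stands at 20% of its change in bond order, and S7-C5 stands at 17% of its change in bond order. On average the two forming bonds stand at 19% of their change in bond order. The blind forecast that the transition state would be early holds: this is an early transition state.

Has charge moved between the partners? The calculation puts a net charge of 0.02 e on partner A at the transition state and a net charge of -0.02 e on partner B at the transition state. Which pair of frontier orbitals stands nearer in energy? The gap from the HOMO of partner B to the LUMO of partner A at B3LYP-D3(BJ)/def2-SVP, 5.3 eV, is smaller than the gap from the HOMO of partner A to the LUMO of partner B at B3LYP-D3(BJ)/def2-SVP, 6.7 eV.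

Now the energies. Here the level is ωB97M-V/def2-TZVP//B3LYP-D3(BJ)/def2-SVP in the gas phase, energies are told in free energy (harmonic, 1 atm) and a barrier is measured from the separated molecules, save where something else is named. What does it cost to bend the partners into that shape, and what do you get back from their contact? In this balance, the 13.5 kcal/mol of electronic energy to distort partner A, the 7.2 kcal/mol of electronic energy to distort partner B and the electronic interaction energy of -13.3 kcal/mol between them add up to the barrier of 7.4 kcal/mol in electronic energy above the separated molecules at B3LYP-D3(BJ)/def2-SVP in the gas phase.

How much energy does the whole step release? You arrive at a reaction energy that comes to -69.4 kcal/mol between the separate, relaxed molecules of the two sides, in free energy (harmonic, 1 atm) at ωB97M-V/def2-TZVP//B3LYP-D3(BJ)/def2-SVP in the gas phase.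

Finally, how high is the climb in free energy, and how does it vary with the functional? With the saddle point and the minima on both sides kept as optimised at B3LYP-D3(BJ)/def2-SVP, the barrier in free energy (harmonic, 1 atm) above the separated molecules in the gas phase comes to 19.3 kcal/mol at B3LYP-D3(BJ)/def2-SVP, 19.0 kcal/mol at B3LYP-D3(BJ)/6-31G(d), 25.2 kcal/mol at M06-2X/def2-TZVP, 18.9 kcal/mol at PBE0-D3(BJ)/def2-SVP and 23.4 kcal/mol at ωB97M-V/def2-TZVP. The blind forecast of 24.0 kcal/mol for the barrier in free energy (harmonic, 1 atm) above the separated molecules at ωB97M-V/def2-TZVP//B3LYP-D3(BJ)/def2-SVP in the gas phase lies 0.6 kcal/mol over the calculated value and counts as a hit.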